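The forecaster could see the structures and the bonds that change. It could see no number of the calculation. I start from the same drawing: `CS(=O)(=O)[N:7]=[S@:9](C)[CH2:3][C:2](C)=[CH2:1]>>CS(=O)(=O)[N:7]([CH2:1][C:2](C)=[CH2:3])[S:9]C`. I read it atom by atom. On the left, S9 carries a methyl group, N7 and C3. N7 carries the methanesulfonyl group. C3 is joined to C2, C2 is joined to C1, and C2 carries a methyl group. C1 is the methylene end of the double bond. On the right, N7 carries the methanesulfonyl group, S9 and C1. C1-N7 forms. C3-S9 breaks. In the drawing, C1-C2 and N7-S9 drop to single bonds and C2-C3 rises to a double bond. The step drawn here, read from left to right, is a [2,3] rearrangement of an allyl sulfilimine to an N-allyl sulfenamide.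

I follow the forecaster's argument now, one step at a time. The forecaster reasoned that the carbon-sulfur bond was weak and long and should break readily. The sulfonyl group on N7 should make the nitrogen a poorer nucleophile and push the barrier up. The methyl group on C2 should help a little, since it should stabilize the partial positive character along the allyl fragment. The forecaster expected the product to lie clearly below the reactant, so it reasoned that the transition state should come early. The carbon-sulfur bond should then be stretched only moderately, and the carbon-nitrogen bond should still be long. The forecaster guessed one value for the barrier and one length for each of the two bonds.

Now I go to the calculation, and I take the energy first. Here the level is ωB97M-V/def2-TZVP//B3LYP-D3(BJ)/def2-SVP in the gas phase, energies are told in electronic energy with zero-point energy and a barrier is measured from the minimum at the reactant end of the path, save where something else is named. I settle the balance of the whole step before the climb. The step has a -16.4 kcal/mol reaction energy between the minima at the two ends of the path, in electronic energy with zero-point energy at ωB97M-V/def2-TZVP//B3LYP-D3(BJ)/def2-SVP in the gas phase. Now the climb itself. The calculation gives a 19.1 kcal/mol barrier above the minimum at the reactant end of the path, in electronic energy with zero-point energy at ωB97M-V/def2-TZVP//B3LYP-D3(BJ)/def2-SVP in the gas phase. The blind forecast of 22.0 kcal/mol for the barrier in electronic energy with zero-point energy above the minimum at the reactant end of the path at ωB97M-V/def2-TZVP//B3LYP-D3(BJ)/def2-SVP in the gas phase was 2.9 kcal/mol too high.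

Two distances carry the geometry, and I take them one at a time. Next comes the breaking bond. The reactant has C3-S9 at 1.88 Å at the reactant end of the path. The optimised saddle point has C3-S9 at 2.41 Å at the transition state. The forecast of 2.35 Å for C3-S9 was 0.06 Å too short, which counts as a hit.

I turn to the forming bond and start from its final value. The product has C1-N7 at 1.47 Å at the product end of the path. The saddle point has C1-N7 at 2.38 Å at the transition state. The forecast of 2.15 Å for C1-N7 was 0.23 Å too short.

That leaves one question. How far has each bond come? The charges are IAO charges and the bond orders are of Wiberg's kind, in the IAO basis, at B3LYP-D3(BJ)/def2-SVP. The two bonds in play carry a bond order of 0.27 for C1-N7 at the transition state and a bond order of 0.38 for C3-S9. The bonds of the allyl frame carry a bond order of 1.40 for C2-C3 and a bond order of 1.52 for C1-C2. I put the first two on a scale of progress. For the forming bond, C1-N7 has made 26% of its change in bond order. For the breaking bond, C3-S9 has made 55% of its change in bond order. On average the two forming and breaking bonds stand at 40% of their change in bond order. At the transition state, C3-S9 is further along than C1-N7. The path runs in one stage. Finally, the look of the saddle point: the blind forecast that the transition state would be early does not hold: this is a central transition state.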